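`Fc1ccc([C@H:4]2[CH:2]=[CH:1][S:5]2)cc1>>Fc1ccc(/[CH:4]=[CH:2]/[CH:1]=[S:5])cc1`

`N#CC[C@@H:4]1[CH:2]=[CH:1][S:5]1>>N#CC/[CH:4]=[CH:2]/[CH:1]=[S:5]`

One class holds both reactions shown: taken from left to right as drawn, either one is a four-electron ring opening of a 2H-thiete.

One single bond of the left-hand side is absent from the right-hand side in both the 4-fluorophenyl member and the cyanomethyl member: S5-C4 breaks. The left-hand side of each member is a four-membered ring of three carbons and one sulfur, with one carbon-carbon double bond in the ring. In that ring S5 is bonded to C1 and C4, C1 carries the double bond to C2, and C2 is joined to C4, a stereocentre with one hydrogen. The right-hand side of each member is an open chain running C4, C2, C1, S5, with sulfur at its end. C1-C2 drops to a single bond. C2-C4 rises to a double bond, drawn trans, and the stereocentre at C4 is gone. S5-C1 rises to a double bond. The two members differ in one group, the substituent on C4. In the 4-fluorophenyl member it is a benzene ring bonded to C4 through a ring carbon, with fluorine para to that carbon. In the cyanomethyl member it is a methylene carbon bonded to C4 and bearing the cyano group. On each side the group stands on C4, an atom whose bonds change: on the left-hand side on the ring carbon bonded to S5, on the right-hand side on one end of the C2-C4 double bond.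

The same structures, those optimised at B3LYP-D3(BJ)/def2-SVP, are used at both levels; only the level changes; the reaction energies stay electronic and in the gas phase; a reaction energy is, for both members, the difference between the reactant and the product, each at its lowest located minimum, left-hand side subtracted from right-hand side; lower means further towards the negative; at 1.0 kcal/mol or less apart, two reaction energies are too close to call. The reaction energies at B3LYP-D3(BJ)/def2-SVP are -14.7 kcal/mol (the 4-fluorophenyl member) and -8.7 kcal/mol (the cyanomethyl member): a difference of 6.0 kcal/mol, and the 4-fluorophenyl member lies lower. At ωB97M-V/def2-TZVP the 4-fluorophenyl member shows a reaction energy of -7.1 kcal/mol, the cyanomethyl member one of -2.8 kcal/mol; the 4-fluorophenyl member's reaction energy is the lower of the two, by 4.3 kcal/mol. The difference, the cyanomethyl member's reaction energy less the 4-fluorophenyl member's, is itself a reaction energy: that of a formal exchange, the cyanomethyl member's reaction run forwards and the 4-fluorophenyl member's run backwards. From B3LYP-D3(BJ)/def2-SVP to ωB97M-V/def2-TZVP, +7.6 kcal/mol is the shift of the 4-fluorophenyl member's reaction energy and +5.9 kcal/mol that of the cyanomethyl member's; with its sign, the difference is +6.0 kcal/mol before and +4.3 kcal/mol after the change, 1.7 kcal/mol apart. In this class, where 54 pairs of 45 reactions are counted, a pair's difference changes by a median of 1.0 kcal/mol, against 6.2 kcal/mol for a reaction energy alone, both as sizes; in eight pairs out of ten the change is 1.8 kcal/mol or less; for the 40 pairs that can be ranked at B3LYP-D3(BJ)/def2-SVP, the ranking at ωB97M-V/def2-TZVP is the same in 35, reversed in none and too close to call in 5; this pair is part of that count. Looking ahead to the next pair of this class, the difference at B3LYP-D3(BJ)/def2-SVP is kept as the estimate at ωB97M-V/def2-TZVP, with 1.8 kcal/mol either way covering eight cases out of ten; the lower member stays the lower in 35 of 40 pairs that can be ranked; for a single reaction energy the median shift is 6.2 kcal/mol, two times the difference's 1.0 kcal/mol or more; agreement between the two settings is counted; the accuracy of either level is a separate matter. In this pair the difference changes by 1.7 kcal/mol, within the rule's 1.8 kcal/mol; at B3LYP-D3(BJ)/def2-SVP as at ωB97M-V/def2-TZVP, the lower reaction energy belongs to the 4-fluorophenyl member.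

How often such an estimate holds was counted on some computed cases of the class; for further cases it may hold less often.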